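The groups on the reacting atoms can be read off the reaction as drawn: `c1(ccnc2c1ccc(Cl)c2)NCCNC(=O)/[CH:6]=[CH:3]/c1occc1.[CH:8]1C[CH:2]=[CH:4][CH:1]=1>>c1c2c(ccc1Cl)c(ccn2)NCCNC(=O)[C@@H:6]1[C@@H:2]2[CH:4]=[CH:1][C@@H:8](C2)[C@H:3]1c1ccco1`. In the substrate, `c1oc(cc1)/[CH:3]=[CH:6]/C(NCCNc1ccnc2cc(Cl)ccc12)=O`, C6 carries the amide carbonyl and C3 carries the furan ring, and these two carbons are joined by a double bond. The side chain bearing the quinoline sits on the amide nitrogen. In the cyclopentadiene, `[CH:1]1[CH:4]=[CH:2]C[CH:8]=1`, C8 and C2 are the ring carbons bonded to the methylene group, and C1 and C4 lie between them.

In kind, the step is a Diels-Alder reaction.

C3-C8 and C6-C2 form. C6-C3, C8-C1 and C4-C2 drop to single bonds, and C1-C4 rises to a double bond.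

The forecaster saw the structures, the bonds that change, the method and the questions, and no number. The forecaster reasoned that the diene would be very reactive because its ends were held close together in a planar ring. The forecaster judged the other partner to be only moderately activated. It reasoned that nitrogen would donate into the amide carbonyl and weaken it as an acceptor. It expected the furan ring to push electron density into the double bond and to lose part of that conjugation at the transition state. It also expected dispersion contact between the diene and the amide and furan faces to help the barrier.

For the geometry, the forecaster reasoned that the carbonyl group would make C3 the more electrophilic end. Attack at C3 should place developing negative charge on C6, where the amide could hold it. The diene should therefore bond at C3 somewhat ahead of C6. The forecaster judged that the furan ring at C3 and the weak amide acceptor would limit this difference. The source of coordinates and energies is the neural network potential OrbMol v2. The potential aims to copy ωB97M-V/def2-TZVPD. A small network trained on related steps at the potential's target DFT level corrected geometries and energies alike.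

The next question is how far apart the reacting carbons stand at the saddle point. The computed structure has C3-C8 measuring 2.16 Å and C6-C2 at 2.22 Å in the transition structure. The forecast of 2.17 Å for C3-C8 turned out 0.01 Å too long. The guess of 2.32 Å for C6-C2 proved 0.10 Å too long.

The bonds themselves offer a second reading of this structure. Charges and Wiberg bond orders were computed with GFN2-xTB. The forming bonds appear as C3-C8 with a bond order of 0.34 at the transition state and C6-C2 with a bond order of 0.31. The substrate contributes C6-C3 with a bond order of 1.41. The ring of the cyclopentadiene shows C8-C1 with a bond order of 1.45, C1-C4 with a bond order of 1.41 and C4-C2 with a bond order of 1.46.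

Now the height of the step. Gas-phase electronic energy is meant, counted from the separate molecules. The calculation shows a barrier of 14.7 kcal/mol. The blind guess of 16.0 kcal/mol for the barrier ended up 1.3 kcal/mol too high. The barrier belongs to a single initial conformer.

The new bonds then stand with C3-C8 of length 1.57 Å at the path's product end and a C6-C2 distance of 1.57 Å at the end of the path. The balance of the step is an energy change of -25.2 kcal/mol, between the separated, relaxed molecules of both sides.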